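`C[N:7]1[C:2](=[O:3])[C:8](=O)[C:9](Cl)=[C:4]1c1cccc(C#N)c1`

N7-C2 and C2-C8 are the two bonds at stake in `C[N:7]1[C:2](=[O:3])[C:8](=O)[C:9](Cl)=[C:4]1c1cccc(C#N)c1>>C/[N:7]=[C:4](\c1cccc(C#N)c1)[C:9](Cl)=[C:8]=O.[C-:2]#[O+:3]`: both break, and no pair of atoms that stood apart becomes bonded. The starting molecule is built around a five-membered ring of N7, C2, C8, C9 and C4. N7 is the ring nitrogen and carries a methyl group, with C2 and C4 as its ring neighbours. C2 is a carbonyl carbon: besides N7 and C8 it bears only O3, to which it is double-bonded. C8 is a second carbonyl carbon, directly beside C2 in the ring, so the two carbonyl groups stand side by side. C9 carries a chlorine atom and is double-bonded to C4. C4 links back to N7 and carries a phenyl ring with a cyano group at its meta position.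

C2 leaves the ring with O3 as carbon monoxide, drawn with a triple bond between them, a formal negative charge on C2 and a formal positive charge on O3. The ring is gone from the other product, an open chain. In it, N7-C4 rises to a double bond, C9-C4 drops to a single bond, and C8-C9 rises to a double bond, leaving C8 with double bonds to C9 and to its oxygen.

We have computed 37 reactions of this reaction's class ourselves and counted them into a card (a summary in numbers, counted over reactions of one class); as drawn, each of them is a loss of carbon monoxide from a pyrrole-2,3-dione to an imidoylketene; all of them start from a 1-methylpyrrole-2,3-dione with an aryl or hetaryl group at position 5 and hydrogen, a methyl group or chlorine at position 4. Electronic energies throughout, at ωB97M-V/def2-TZVP//B3LYP-D3(BJ)/def2-SVP in the gas phase; barriers are measured from the minimum at the reactant end of the path. With 47.3 kcal/mol as their median, eight of ten of the card's barriers fall between 43.7 kcal/mol and 47.9 kcal/mol. As an estimate for a member left out, the median of the others has a mean absolute error of 0.9 kcal/mol; for 86% of the members it lies within two kcal/mol. Made without this reaction, the estimate is 47.3 kcal/mol. Computed for this reaction itself, the barrier is 46.8 kcal/mol. Of the card's barriers eight in ten fill a range, and this one lies inside it. The estimate came out 0.5 kcal/mol too high, a miss smaller than the card's mean error of 0.9 kcal/mol. At the saddle point, in eight of ten of the card's reactions N7-C2 measures between 2.08 Å and 2.16 Å; the card's estimate is 2.11 Å, the calculated length 2.17 Å; in eight of ten of the card's reactions C2-C8 measures between 2.27 Å and 2.31 Å; the card's estimate is 2.30 Å, the calculated length 2.29 Å.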